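`CC(C)[C:8]([CH-:2][N+:7]#[C:6]C)=[C:4](C)[CH3:9]>>CC(C)/[C:8](=[CH:2]/[N:7]=[CH:6]/C)[C:4](C)=[CH2:9]`

`C[C:6]#[N+:7][CH-:2][C:8](C#N)=[C:4](C)[CH3:9]>>C/[CH:6]=[N:7]/[CH:2]=[C:8](/C#N)[C:4](C)=[CH2:9]`

As drawn, from left to right, either reaction is a [1,6] shift of hydrogen from a methyl group, cis to the dipole on the far carbon of the vinyl group, to the nitrile carbon of a C-vinyl nitrile ylide, giving a 2-azatriene.

Both reactions use the same chain of six atoms, C9, C4, C8, C2, N7 and C6, and both start from a nitrile ylide. In each reactant, C6 carries a methyl group and a triple bond to the positively charged N7. C2 bears the formal negative charge and one hydrogen, and it is joined to C8, which is double-bonded to C4. C4 carries two methyl groups, and C9 is the carbon of one of them. The drawn changes are alike for the isopropyl member and the cyano member: the H9-C9 bond breaks and the H9-C6 bond forms, C9-C4 and C8-C2 each rise to a double bond, and C4-C8 drops to a single bond. The one group that differs stands on C8: an isopropyl group in the isopropyl member, a cyano group in the cyano member. C8 is an end of neither bond to H9; it lies two bonds from C9 and three bonds from C6. Each product is free of formal charges. In it, C6 carries the former H9 and its methyl group and is double-bonded to N7, N7 is single-bonded to C2, and C4 holds C9 as a terminal methylene group beside its remaining methyl group.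

No structure is optimised anew in the solvent model: the geometries are the gas-phase ones; no lower barrier is named where the two lie within 1.0 kcal/mol; every barrier below is an electronic energy at B3LYP-D3(BJ)/def2-SVP; both members' barriers are counted from the reactant at its lowest located minimum.

In the gas phase one finds a barrier of 10.2 kcal/mol for the isopropyl member and of 12.1 kcal/mol for the cyano member, a gap of 1.9 kcal/mol with the isopropyl member as the lower.

In a conductor-like polarizable continuum model of toluene, the isopropyl member has a barrier of 10.6 kcal/mol and the cyano member one of 12.2 kcal/mol, a gap of 1.6 kcal/mol with the isopropyl member as the lower.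

Set against the gas phase, the conductor-like model of toluene moves the isopropyl member's barrier by +0.4 kcal/mol and the cyano member's by +0.1 kcal/mol; the cyano member's barrier less the isopropyl member's makes a gap of +1.9 kcal/mol before the change and of +1.6 kcal/mol after, a move of 0.3 kcal/mol.

Over 123 counted pairs, made of 113 reactions of this class, 0.6 kcal/mol is the median size of a barrier's move and 0.1 kcal/mol that of a gap's; eight of ten gaps move by 0.3 kcal/mol or less; taken over the 40 pairs whose gap is called in the gas phase: the same order in the conductor-like model of toluene in 35, the other order in none, too close to call in 5; the class's count takes in this pair too.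

As for a further pair of this class, the gap in the conductor-like model of toluene is usually found within 0.3 kcal/mol of the gap in the gas phase; a barrier by itself moves by 0.6 kcal/mol in the median, at least twice as far as a gap (0.1 kcal/mol); how true the continuum model is lies outside these numbers.

Worked on this pair: a move of 0.3 kcal/mol, within the allowance of 0.3 kcal/mol; and the order stands: the lower barrier is the isopropyl member's in the gas phase and in the conductor-like model of toluene.

How often such an estimate holds was counted on some computed cases of the class; for further cases it may hold less often.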